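Notes to self on this one, starting with the drawing. The isocyanate `C[CH2:4][N:2]=[C:6]=O` has C4 as its alpha carbon: C4 carries a methyl group, the hydrogen H4 and the nitrogen N2. N2 is doubly bonded to C6, and C6 carries an oxygen of its own. The other molecule is carbon dioxide, `O=[C:7]=[O:1]`, with C7 in the middle and O1 as one of its two oxygens. The product `C[CH:4]1[C:6](=O)[N:2]1[C:7](=O)[OH:1]` is a ring of three atoms, C4, C6 and N2, with a carbonyl group at C6 and a carboxylic acid group hanging on N2.

What has to happen, read off the two sides: N2-C7 forms, O1-H4 forms, C4-C6 forms, and C4-H4 breaks. On the drawing C7-O1 drops to a single bond and N2-C6 drops to a single bond as well. At the transition state the reacting atoms form a ring of six atoms.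

Now the blind reasoning from the structures alone. The forecaster reasoned that H4 sits on an ordinary alkyl carbon and that O1 would be a poor base for it. It reasoned that pulling H4 across should therefore be costly. The forecaster judged the small ring of the product to be an expensive thing to build, so it expected the product to lie high. From that it expected a transition state close to the product end and a very high barrier for so many bond changes through one saddle. On the sequence, the forecaster pictured carbon dioxide taking hold of N2 while O1 removes H4 from C4. It thought that negative charge growing on C4 would then push the closure onto C6. The closure was also expected to be the most demanding motion, since the isocyanate would have to bend. The forecaster concluded that C4-H4 should change before C4-C6 and that the path would run in two stages through a single saddle.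

Conventions before any number: the level is B3LYP-D3(BJ)/def2-SVP in the gas phase and the energies are given in electronic energy, unless something else is named; a barrier is counted from the complex of the two partners. Also, the bond orders are of Wiberg's kind, in the IAO basis and the charges are IAO charges.

Walking the path from the reactant end, the thing to look at is how close C7 stands to N2 and where H4 still sits. In the calculation, 25% into the stretch of the path in which the bonds change, the electronic energy at B3LYP-D3(BJ)/def2-SVP in the gas phase stands at 31.8 kcal/mol above the complex of the two partners; C4-C6 is 2.31 Å long (bond order 0.03), O1-H4 is 1.87 Å long (0.04), N2-C7 is 1.76 Å long (0.39), C4-H4 is 1.10 Å long (0.89).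

Where is the saddle on this stretch? The answer is that the transition state lies at 68% of the stretch of the path in which the bonds change. On its position: the blind forecast that the transition state would be late holds: judged by how far the bond changes have come, the transition state is late.

Next question, whether the four bonds go as a group or in sequence. For the hydrogen, along the path C4-H4 and O1-H4 change together. For the ring bond, C4-C6 reaches half of its change at 74% of the stretch of the path in which the bonds change, and along the path C4-C6 lags behind N2-C7. Concerning the sequence, the blind forecast that C4-H4 would change before C4-C6 along the path holds: along the path C4-C6 lags behind C4-H4. The forecast that the path would run in two stages does not hold: the path has a single stage.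

How high is the top? The path's own level yields a barrier in electronic energy above the complex of the two partners at B3LYP-D3(BJ)/def2-SVP in the gas phase that comes to 75.2 kcal/mol. The single-point check on the same geometries has a barrier in electronic energy above the complex of the two partners at ωB97M-V/def2-TZVP//B3LYP-D3(BJ)/def2-SVP in the gas phase that comes to 79.2 kcal/mol. As for the height, the blind forecast of 75.0 kcal/mol for the barrier in electronic energy above the complex of the two partners at B3LYP-D3(BJ)/def2-SVP in the gas phase came out 0.2 kcal/mol too low, which counts as a hit.

The remaining thing to check is the product end, with an eye on the C4 to C6 distance and on where H4 has ended up: 97% into the stretch of the path in which the bonds change, the electronic energy at B3LYP-D3(BJ)/def2-SVP in the gas phase stands at 59.8 kcal/mol above the complex of the two partners; C4-C6 is 1.72 Å long (bond order 0.74), O1-H4 is 0.97 Å long (0.83), N2-C7 is 1.40 Å long (0.97), C4-H4 is 2.26 Å long (0.02).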